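The two reactants are `O[CH:9]=[O:5]` and `C[C:6](N)=[CH2:8]`. In the first, C9 carries a hydroxyl group and a hydrogen and is doubly bonded to O5. In the second, C6 carries a methyl group and an amino group and is doubly bonded to the methylene carbon C8. The product `C[C:6]1(N)[CH:9](O)[O:5][CH2:8]1` is a ring of four atoms, three carbons and one oxygen. To reach it, C6-C9 forms and C8-O5 forms. C6-C8 drops to a single bond, and C9-O5 drops to a single bond. The amino-bearing carbon thus ends up bonded to the hydroxyl-bearing carbon, and the methylene carbon ends up bonded to oxygen.

From the structures alone, the forecaster reasoned that two double bonds could not close to such a ring evenly, so the two new bonds should develop very unequally. The forecaster argued that the amino group would push electron density onto C8, and it reasoned that C9 would be the electrophilic end of the other partner. A matched attack would therefore pair C8 with C9, whereas the ring asks for the opposite pairing. The forecaster concluded that neither new bond would profit from complementary charges, so the barrier should lie above that of an ordinary polar cycloaddition. The carbon-carbon bond was expected to develop before the carbon-oxygen bond, since the forecaster judged oxygen attack on a nucleophilic carbon to be the worse alternative. Ring closure at oxygen was expected to come behind the saddle point, so the path should show two stages across a single barrier. The transition state itself was expected to be central.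

Two conventions are needed for following the path. For the energies, the level is B3LYP-D3(BJ)/def2-SVP in the gas phase and the energies are given in electronic energy, unless something else is named; a barrier is counted from the complex of the two partners. For the bonds, by bond order is meant the Wiberg bond order in the IAO basis.

The place to look at the reactant end is the pair of contacts that will become the new ring bonds: at 3% of the stretch of the path in which the bonds change the electronic energy at B3LYP-D3(BJ)/def2-SVP in the gas phase is 53.9 kcal/mol above the complex of the two partners, with C6-C9 at 2.23 Å (bond order 0.07), C8-O5 at 2.22 Å (0.04). The next thing to ask is how high the top of the profile lies. The saddle point, in which the reacting atoms form a ring of four atoms, corresponds to a barrier in electronic energy above the complex of the two partners at B3LYP-D3(BJ)/def2-SVP in the gas phase that comes to 80.6 kcal/mol. A single-point energy on the same geometry yields a barrier in electronic energy above the complex of the two partners at ωB97M-V/def2-TZVP//B3LYP-D3(BJ)/def2-SVP in the gas phase that comes to 76.7 kcal/mol. As to the height, the blind forecast of 40.0 kcal/mol for the barrier in electronic energy above the complex of the two partners at B3LYP-D3(BJ)/def2-SVP in the gas phase came out 40.6 kcal/mol too low. Where along the bond changes does this saddle point sit? The blind forecast that the transition state would be central holds: judged by how far the bond changes have come, the transition state is central.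

What remains is the state of the two new bonds near the product end: at 94% of the stretch of the path in which the bonds change the electronic energy at B3LYP-D3(BJ)/def2-SVP in the gas phase is 43.3 kcal/mol above the complex of the two partners, with C6-C9 at 1.63 Å (bond order 0.88), C8-O5 at 1.65 Å (0.87). Concerning the profile between these points, the blind forecast that the path would run in two stages does not hold: the path has a single stage. Turning to the sequence of the two new bonds: the forecast that C6-C9 would change before C8-O5 along the path stays open: the calculation does not settle it.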